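`[CH2:7]=[CH2:10].C[C:3](=[O:5])[O:1][OH:9]`

What does a methylseleno group on C10 do to the barrier when a peroxy acid hands its oxygen to a double bond?

Let us start with the drawings. The hydrogen member is `[CH2:7]=[CH2:10]`, with nothing but hydrogens on C7 and C10. The methylseleno member is `[CH2:7]=[CH:10][Se]C`: selenium sits directly on C10, and C7 keeps its two hydrogens. Both meet `C[C:3](=[O:5])[O:1][OH:9]`, whose O9 carries H9 and is bonded to O1. In the reaction C7-O9 and C10-O9 form, O9-O1 breaks, O9-H9 breaks and H9-O5 forms. The change in the group stands on an atom that gains a bond, and C7, right next to it, gains one as well.

The forecaster reasoned that a peroxy acid acts as an electrophilic oxygen donor, and that the barrier should fall as the double bond becomes richer in electrons. The forecaster thought that the high-lying lone pairs of selenium would mix with the pi system and make the double bond more nucleophilic. It expected the methylseleno member to have the clearly lower barrier, by an amount typical of a strong heteroatom donor on a double bond.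

Barriers are counted from the separated molecules; unless something else is named they are given in electronic energy, in the gas phase, at ωB97M-V/def2-TZVP//B3LYP-D3(BJ)/def2-SVP. The blind forecast that the methylseleno member would have the lower barrier holds: the barrier in electronic energy above the separated molecules at ωB97M-V/def2-TZVP//B3LYP-D3(BJ)/def2-SVP in the gas phase for the hydrogen member, 26.4 kcal/mol, is higher than that for the methylseleno member, 23.6 kcal/mol. On the size of the gap, the blind forecast of 5.0 kcal/mol for the gap by which the methylseleno member would lie below the other, both barriers taken in electronic energy above the separated molecules at ωB97M-V/def2-TZVP//B3LYP-D3(BJ)/def2-SVP in the gas phase, came out 2.2 kcal/mol too large. The barrier in electronic energy above the separated molecules at ωB97M-V/def2-TZVP//B3LYP-D3(BJ)/def2-SVP in the gas phase of the methylseleno member lies 2.8 kcal/mol below that of the hydrogen member.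

Now look at each member's transition state. The group stands on C10. The bond to ask about is C10-O9, the one that reaches the substituted carbon. C10-O9 at the transition state of the hydrogen member, 2.04 Å, is shorter than that bond at the transition state of the methylseleno member, 2.45 Å. Bond orders are Wiberg bond orders in the IAO basis, at B3LYP-D3(BJ)/def2-SVP. In those terms, the share of its change in bond order that C10-O9 has made at the transition state of the hydrogen member, 37%, is larger than that at the transition state of the methylseleno member, 15%.

Then comes C7-O9, at the carbon that carries only hydrogens. On that side, C7-O9 at the transition state of the hydrogen member, 2.02 Å, is longer than that bond at the transition state of the methylseleno member, 1.95 Å. It helps to set the two carbon-oxygen bonds beside each other inside each member. For the hydrogen member, C7-O9 at the transition state of the hydrogen member, 2.02 Å, and C10-O9, 2.04 Å, are about the same, and at the transition state of the hydrogen member, C7-O9 and C10-O9 are about equally far along. For the methylseleno member, C7-O9 at the transition state of the methylseleno member, 1.95 Å, is shorter than C10-O9, 2.45 Å, and at the transition state of the methylseleno member, C10-O9 is less advanced than C7-O9.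

Now follow H9 on its way from O9 to O5. H9-O5 at the transition state of the hydrogen member, 1.56 Å, is shorter than that bond at the transition state of the methylseleno member, 1.70 Å. Its two bonds can be read by their shares: the share of its change in bond order that H9-O5 has made at the transition state of the methylseleno member, 9%, is smaller than that at the transition state of the hydrogen member, 20%, and the share of its change in bond order that O9-H9 has made at the transition state of the hydrogen member, 16%, is larger than that at the transition state of the methylseleno member, 6%. Inside the methylseleno member, H9-O5 and O9-H9 are about equally far along at the transition state of the methylseleno member.

Several remaining quantities go in one breath: the two members are about the same in the O9-H9 distance, the O9-O1 distance, the share of its change in bond order that C7-O9 has made and the share of its change in bond order that O9-O1 has made, all at the transition state. As for the place of the saddle point on the path, the transition state is early in both members. Where the step ends, the reaction energy in electronic energy between the separate, relaxed molecules of the two sides at ωB97M-V/def2-TZVP//B3LYP-D3(BJ)/def2-SVP in the gas phase for the hydrogen member, -47.8 kcal/mol, and that for the methylseleno member, -46.8 kcal/mol, are about the same.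

Does the C7-O9 distance at the transition state go along with the barrier here?

In this pair the lower barrier in electronic energy above the separated molecules at ωB97M-V/def2-TZVP//B3LYP-D3(BJ)/def2-SVP in the gas phase goes with the shorter C7-O9 distance at the transition state.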